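In `C/[CH:6]=[CH:1]/[CH:2]=[CH2:3]` a methyl group sits on C6, one end of the two conjugated double bonds, and the other end, C3, is a bare methylene carrying two hydrogens. In `C[C:4](C)=[CH:5]C(=O)C(F)(F)F` the double bond C4-C5 has two methyl groups on C4, while C5 carries one hydrogen and a trifluoroacetyl group, whose carbonyl carbon bears the trifluoromethyl group. The product as drawn is `C[C@H:6]1[CH:1]=[CH:2][CH2:3][C:4](C)(C)[C@@H:5]1C(=O)C(F)(F)F`. C3-C4 is a new bond, C6-C5 is a new bond, and a six-membered ring closes through C1, C2, C3, C4, C5 and C6. The two methyl groups of C4 stand in that ring beside the methylene C3, and the methyl group of C6 stands beside the trifluoroacetyl group of C5. C1-C6, C3-C2 and C4-C5 each drop to a single bond, and C2-C1 rises to a double bond. In the product, C5 and C6 are drawn as stereocentres.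

As drawn, from left to right, this step is a Diels-Alder reaction.

The saddle point of this step and the minima on both sides were optimised at B3LYP-D3(BJ)/def2-SVP in the gas phase. At that saddle point the reacting atoms form a ring of six atoms, and its shape is exo, with the trifluoroacetyl group as reference group, and s-cis. Every other level enters as a single point on those geometries. Three questions stay open. How high is the barrier at the level of the geometries? What is the reaction energy there? And what do the two further levels give for the same two quantities?

Unless something else is named, barriers are counted from the separated molecules and given in electronic energy, in the gas phase, at B3LYP-D3(BJ)/def2-SVP. The calculation finds a 12.0 kcal/mol barrier above the separated molecules, in electronic energy at B3LYP-D3(BJ)/def2-SVP in the gas phase. The step as a whole has a reaction energy that comes to -37.6 kcal/mol between the separate, relaxed molecules of the two sides, in electronic energy at B3LYP-D3(BJ)/def2-SVP in the gas phase.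

Next comes a change of basis set, with the functional kept. This single point yields an 11.2 kcal/mol barrier above the separated molecules, in electronic energy at B3LYP-D3(BJ)/6-31G(d)//B3LYP-D3(BJ)/def2-SVP in the gas phase. For the overall step it yields a reaction energy that comes to -37.5 kcal/mol between the separate, relaxed molecules of the two sides, in electronic energy at B3LYP-D3(BJ)/6-31G(d)//B3LYP-D3(BJ)/def2-SVP in the gas phase. With B3LYP-D3(BJ)/def2-SVP as the reference, B3LYP-D3(BJ)/6-31G(d)//B3LYP-D3(BJ)/def2-SVP moves the barrier, counted from the separated molecules, by no more than 0.8 kcal/mol, in electronic energy in the gas phase: the two values count as about the same.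

The remaining level changes the functional and keeps the basis set of the geometries. Its single point yields a 15.6 kcal/mol barrier above the separated molecules, in electronic energy at ωB97X-D/def2-SVP//B3LYP-D3(BJ)/def2-SVP in the gas phase. The overall step there has a reaction energy that comes to -46.4 kcal/mol between the separate, relaxed molecules of the two sides, in electronic energy at ωB97X-D/def2-SVP//B3LYP-D3(BJ)/def2-SVP in the gas phase. With B3LYP-D3(BJ)/def2-SVP as the reference, ωB97X-D/def2-SVP//B3LYP-D3(BJ)/def2-SVP gives a barrier, counted from the separated molecules, that is 3.6 kcal/mol higher, in electronic energy in the gas phase. Outside that comparison, for steps of this kind the more reliable ωB97M-V/def2-TZVP puts the reaction energy about 6 kcal/mol higher than ωB97X-D/def2-SVP does, which would make it about -40 kcal/mol for this step. ωB97M-V/def2-TZVP also gives this step a barrier of 19.4 kcal/mol.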